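`CCOc1cccc([C:2]#[N+:6][S-:7])c1.Br[C:5]#[CH:1]`

As drawn, the two reactions share everything at the reacting atoms. The aryl nitrile sulfide meets bromoacetylene, `[CH:1]#[C:5]Br`: C2 bears the aryl ring, N6 stands between C2 and S7, C5 bears the bromine and C1 bears a hydrogen. Two bonds must form, C2-C1 and S7-C5, as in `CCOc1cccc([C:2]#[N+:6][S-:7])c1.Br[C:5]#[CH:1]>>CCOc1cccc(-[c:2]2[n:6][s:7][c:5](Br)[cH:1]2)c1`. The one change lies on the aryl ring: the ethoxy group of `CCOc1cccc([C:2]#[N+:6][S-:7])c1` is replaced by the methoxymethyl group of `COCc1cccc([C:2]#[N+:6][S-:7])c1`. In both members the group stands meta to the ring carbon bonded to C2, on neither a reacting atom nor a neighbour of one.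

The forecaster reasoned that the barrier would depend mainly on the electron density of the dipole. It reasoned that a meta group could relay no donation to the dipole carbon. The ethoxy group would then act only through a mild inductive pull from its oxygen. The forecaster judged the methoxymethyl group nearly neutral. The methoxymethyl dipole should be marginally richer in electrons and should have a very slightly lower barrier. The forecaster concluded that the gap would stay so slight that the two barriers would count as about the same.

Energies are given in electronic energy at ωB97M-V/def2-TZVP//B3LYP-D3(BJ)/def2-SVP in the gas phase, unless something else is named, and a barrier is counted from the separated molecules. The blind forecast that the two barriers would come out about the same does not hold: the barrier in electronic energy above the separated molecules at ωB97M-V/def2-TZVP//B3LYP-D3(BJ)/def2-SVP in the gas phase for the methoxymethyl member, 11.9 kcal/mol, is lower than that for the ethoxy member, 13.0 kcal/mol. In the calculation, the barrier in electronic energy above the separated molecules at ωB97M-V/def2-TZVP//B3LYP-D3(BJ)/def2-SVP in the gas phase of the ethoxy member lies 1.1 kcal/mol above that of the methoxymethyl member. On the size of that gap, the blind forecast of 0.3 kcal/mol for the gap between the two barriers in electronic energy above the separated molecules at ωB97M-V/def2-TZVP//B3LYP-D3(BJ)/def2-SVP in the gas phase came out 0.8 kcal/mol too small.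

The two transition states come next, beginning with C2-C1, the new bond at the atom that carries the aryl ring, and then S7-C5. The bond orders are of Wiberg's kind, in the IAO basis and the charges are IAO charges, at B3LYP-D3(BJ)/def2-SVP. The two members are about the same in the C2-C1 distance, the S7-C5 distance, the charge on C2, the charge on S7, the charge on C1 and the charge on C5, all at the transition state. Within the optimised structures, C2-C1 and S7-C5 are about equally far along at the transition state of the ethoxy member, and C2-C1 and S7-C5 are about equally far along at the transition state of the methoxymethyl member. On the position of this point along the path, the transition state is early in both members.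

The step ends at the product, and here the reaction energy in electronic energy between the separate, relaxed molecules of the two sides at ωB97M-V/def2-TZVP//B3LYP-D3(BJ)/def2-SVP in the gas phase for the methoxymethyl member, -90.6 kcal/mol, and that for the ethoxy member, -90.5 kcal/mol, are about the same. Last comes the level used for the geometries, where the barrier in electronic energy above the separated molecules at B3LYP-D3(BJ)/def2-SVP in the gas phase for the methoxymethyl member, 7.9 kcal/mol, and that for the ethoxy member, 8.8 kcal/mol, are about the same.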